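Let us start with the bonds, and you can follow them on the labelled reaction `o1[cH:5][cH:3][cH:7][cH:9]1.CC(C)/[CH:8]=[CH:6]/[N+](=O)[O-]>>CC(C)[C@H:8]1[C@H:5]2O[C@H:9]([CH:7]=[CH:3]2)[C@@H:6]1[N+](=O)[O-]`. Two new bonds are needed: C5-C8 forms and C9-C6 forms. Look at the furan, `o1[cH:5][cH:3][cH:7][cH:9]1`. C5 and C9 are the two carbons next to the ring oxygen, and between them run C3 and C7. In the product C5-C3 drops to a single bond and C7-C9 drops to a single bond, while C3-C7 rises to a double bond. Now look at the nitroalkene, `CC(C)/[CH:8]=[CH:6]/[N+](=O)[O-]`. C8 carries the isopropyl group and C6 carries the nitro group, and C8-C6 drops to a single bond. Nothing is broken outright. What comes out is the oxygen-bridged bicycle `CC(C)[C@@H]1[C@@H]([N+](=O)[O-])[C@H]2C=C[C@@H]1O2`.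

What does the saddle point look like? There the reacting atoms form a ring of six atoms, and the approach is endo. The saddle point and the minima on both sides were optimised at B3LYP-D3(BJ)/def2-SVP; all other levels are single points on those structures.

How high is the barrier, and how much does the answer depend on the level you ask? A convention comes before any energy: what follows is electronic energy at B3LYP-D3(BJ)/def2-SVP in the gas phase wherever nothing else is named, with each barrier counted from the separated molecules. For the climb to this saddle point the calculation finds a barrier in electronic energy above the separated molecules at B3LYP-D3(BJ)/def2-SVP in the gas phase that comes to 14.6 kcal/mol. For the product side you get a reaction energy in electronic energy between the separate, relaxed molecules of the two sides at B3LYP-D3(BJ)/def2-SVP in the gas phase that comes to -9.9 kcal/mol.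

Now turn to the next level on the same structures. You then have a barrier in electronic energy above the separated molecules at B3LYP/def2-SVP//B3LYP-D3(BJ)/def2-SVP in the gas phase that comes to 24.5 kcal/mol. The reaction energy here is a reaction energy in electronic energy between the separate, relaxed molecules of the two sides at B3LYP/def2-SVP//B3LYP-D3(BJ)/def2-SVP in the gas phase that comes to -0.2 kcal/mol. Back at the geometry's own level, at B3LYP-D3(BJ)/def2-SVP, in electronic energy, the D3(BJ) dispersion term lowers the barrier, counted from the separated molecules, by 10.0 kcal/mol.

What happens with the other basis set of this kind? The result is a barrier in electronic energy above the separated molecules at B3LYP-D3(BJ)/6-31G(d)//B3LYP-D3(BJ)/def2-SVP in the gas phase that comes to 13.6 kcal/mol. Against the geometry's own level, going from B3LYP-D3(BJ)/def2-SVP to B3LYP-D3(BJ)/6-31G(d)//B3LYP-D3(BJ)/def2-SVP, in electronic energy in the gas phase, moves the barrier, counted from the separated molecules, by 1.0 kcal/mol, which counts as about the same.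

Next in line is a range-separated level in the original basis set, which yields a barrier in electronic energy above the separated molecules at ωB97X-D/def2-SVP//B3LYP-D3(BJ)/def2-SVP in the gas phase that comes to 16.3 kcal/mol. As for the shift, going from B3LYP-D3(BJ)/def2-SVP to ωB97X-D/def2-SVP//B3LYP-D3(BJ)/def2-SVP, in electronic energy in the gas phase, raises the barrier, counted from the separated molecules, by 1.8 kcal/mol.

Two levels with a triple-zeta basis set remain. One of them returns a barrier in electronic energy above the separated molecules at ωB97M-V/def2-TZVP//B3LYP-D3(BJ)/def2-SVP in the gas phase that comes to 18.7 kcal/mol, and going from B3LYP-D3(BJ)/def2-SVP to ωB97M-V/def2-TZVP//B3LYP-D3(BJ)/def2-SVP, in electronic energy in the gas phase, raises the barrier, counted from the separated molecules, by 4.1 kcal/mol. Its reaction energy is a reaction energy in electronic energy between the separate, relaxed molecules of the two sides at ωB97M-V/def2-TZVP//B3LYP-D3(BJ)/def2-SVP in the gas phase that comes to -14.4 kcal/mol.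

And the other one? It comes out with a barrier in electronic energy above the separated molecules at PBE0-D3(BJ)/def2-TZVP//B3LYP-D3(BJ)/def2-SVP in the gas phase that comes to 14.8 kcal/mol. Set beside the starting value, going from B3LYP-D3(BJ)/def2-SVP to PBE0-D3(BJ)/def2-TZVP//B3LYP-D3(BJ)/def2-SVP, in electronic energy in the gas phase, moves the barrier, counted from the separated molecules, by 0.2 kcal/mol, which counts as about the same.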